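What has to happen to the bonds in `[H]/N=C(/N)[CH2:7][CH:3](N)[C-:8]=[NH2+:5]>>[H]/N=C(/N)[CH2:7]/[C:8]([NH2:5])=[CH:3]/N`, and what margin do I keep on a further step of this sort?

The bond to be made is C7-C8, and the bond to be broken is C7-C3. The class of this step gathers steps that start from one molecule, drawn from a public data set and recomputed at one level, in each of which, as here, a carbon-carbon bond forms, a carbon-carbon bond breaks, a carbon-carbon single bond becomes a double bond and a carbon-nitrogen double bond becomes a single bond. Of a structure only the changing bonds, and which of them have an atom in common, decide on membership; 9 non-hydrogen atoms is the largest member's size.

Now take the reactant as drawn: a single open-chain molecule with two formal charges. At one end stands an amidine group, whose carbon bears an imine nitrogen and an amino nitrogen and is bonded to the methylene carbon C7. C7 is bonded to C3, which carries one hydrogen and an amino group. C3 is bonded in turn to C8, which bears no hydrogen and a formal negative charge. C8 is doubly bonded to N5, which carries two hydrogens and a formal positive charge. The two charges cancel, and the molecule is neutral overall. At the saddle point, C3, C7 and C8 form a three-membered ring, and N5 lies outside it. C8-N5 drops to a single bond, and C8-C3 rises to a double bond. The product has no formal charges: C8 now bears the methylene carbon C7 with its amidine group, and N5 is an amino group on C8, while C3 keeps one hydrogen and its amino group on the new double bond.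

The two barriers are taken from the minimum at the reactant end of the path; one level serves throughout, B3LYP-D3(BJ)/def2-SVP, for geometries and harmonic frequencies too; free energies are for an ideal gas at 1 atm, 298.15 K; in this class one molecule passes through the saddle point. Zero-point energy, thermal enthalpy and entropy all change on the way up; the first two changes, and minus the temperature times the third, make the electronic barrier a free energy of activation. In electronic energy the barrier is 32.7 kcal/mol, in free energy 30.1 kcal/mol: this step's correction comes to -2.6 kcal/mol. A lone molecule gives up neither its translation nor much of its rotation on the way up, so the entropy term stays small: -0.4 kcal/mol. 114 of this class's steps give a median correction of -1.3 kcal/mol; their middle four fifths span -2.2 kcal/mol to -0.5 kcal/mol; the step told here lies under that range. An estimate for a further step of the class: its electronic barrier with 1.3 kcal/mol taken off, give or take 0.9 kcal/mol; at least four counted steps in five bear that out. On this step the rule predicts 31.4 kcal/mol, the calculation finds 30.1 kcal/mol, 1.3 kcal/mol away, outside the margin.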